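`CC(=O)[N-:5][N+:8](C)=[CH2:1].C1CC1[C:3]#[CH:6]`

An acetyl group sits on N5 of `CC(=O)[N-:5][N+:8](C)=[CH2:1]`, with its carbonyl carbon directly bonded to that nitrogen. The neighbouring nitrogen, N8, bears a methyl group and is joined by a double bond to C1, a methylene carbon with two hydrogens. N5 carries a negative formal charge and N8 a positive one, and the chain of N5, N8 and C1 has N5 and C1 as its two ends. The partner `C1CC1[C:3]#[CH:6]` is a terminal alkyne: C6 bears one hydrogen, and C3 bears a cyclopropyl group. Two bonds form between these molecules: C1-C6 joins the methylene end of the chain to the hydrogen-bearing alkyne carbon, and N5-C3 joins the acetyl-bearing nitrogen to the cyclopropyl-bearing alkyne carbon. In the same step, C1-N8 drops to a single bond and C6-C3 drops to a double bond. The product `CC(=O)[N:5]1[N:8](C)[CH2:1][CH:6]=[C:3]1C1CC1` has a new ring of five atoms and bears no formal charge. In this ring, N5 and N8 are neutral nitrogens with three single bonds each, and C6 and C3 are the two alkene carbons.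

We have computed 42 reactions of this reaction's class ourselves and counted them into a card (the numbers of one class's reactions, counted together); as drawn, each of them is a 1,3-dipolar cycloaddition of an azomethine imine to an alkyne; all of them pair an azomethine imine with a terminal alkyne; of each the card counts the path that bonds the substituted carbon of the alkyne to the nitrogen end of the dipole. Measured from the separated molecules, every barrier here is an electronic energy at ωB97M-V/def2-TZVP//B3LYP-D3(BJ)/def2-SVP in the gas phase. The card's barriers: median 9.9 kcal/mol; eight in ten from 4.4 kcal/mol to 13.3 kcal/mol. With each member left out in turn, the median of the others misses its barrier by 2.7 kcal/mol on the mean and comes within two kcal/mol for 43% of them. Made without this reaction, the estimate is 9.9 kcal/mol. The calculation on this reaction itself puts the barrier at 10.5 kcal/mol. Of the card's barriers eight in ten fill a range, and this one lies inside it. By 0.6 kcal/mol the estimate is too low: a miss smaller than the card's mean error, 2.7 kcal/mol. At the saddle point, C1-C6 spans 2.05 Å to 2.28 Å over the card's middle eight tenths, is estimated at 2.15 Å and calculated at 2.11 Å; N5-C3 spans 2.39 Å to 2.62 Å over the card's middle eight tenths, is estimated at 2.50 Å and calculated at 2.55 Å.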